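`c1csc([C:5]#[N+:2][O-:4])c1.CCS[CH:3]=[CH2:7]`

A ring of five atoms is where I look: C5, N2 and O4 from one molecule, C3 and C7 from the other. Here is the step as drawn: `c1csc([C:5]#[N+:2][O-:4])c1.CCS[CH:3]=[CH2:7]>>CCS[C@@H:3]1[O:4][N:2]=[C:5](c2cccs2)[CH2:7]1`. As drawn, from left to right, this step is a 1,3-dipolar cycloaddition of a nitrile oxide to an alkene. I read off the changes. Two bonds form, C5-C7 and O4-C3. C7-C3 drops to a single bond. The right side draws C5 and N2 joined by a double bond. The thiophene ring stays on C5, and the ethylthio group stays on C3. So a new ring closes, and it holds all five atoms.

Now the questions. How high is the saddle point? What becomes of that figure when I change the kind of energy? And when I change the level on the same geometries?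

I fix my starting convention. What follows is electronic energy at ωB97M-V/def2-TZVP on geometries from B3LYP-D3(BJ)/def2-SVP in the gas phase, with each barrier counted from the separated molecules, wherever nothing else is named. On that footing the step has a barrier of 11.4 kcal/mol at ωB97M-V/def2-TZVP//B3LYP-D3(BJ)/def2-SVP in the gas phase, in electronic energy, above the separated molecules.

I take zero-point energy next. With it the step has a barrier of 12.2 kcal/mol at ωB97M-V/def2-TZVP//B3LYP-D3(BJ)/def2-SVP in the gas phase, in electronic energy with zero-point energy, above the separated molecules. Going from electronic energy to electronic energy with zero-point energy at B3LYP-D3(BJ)/def2-SVP in the gas phase moves the barrier, counted from the separated molecules, by 0.8 kcal/mol: the two values count as about the same.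

The enthalpy of activation is the enthalpy difference between the saddle point and the separated molecules, with zero-point energy, thermal energy and the pressure-volume term on top of the electronic energy. The calculation places it at a barrier of 11.9 kcal/mol at ωB97M-V/def2-TZVP//B3LYP-D3(BJ)/def2-SVP in the gas phase, in enthalpy, above the separated molecules. Going from electronic energy to enthalpy at B3LYP-D3(BJ)/def2-SVP in the gas phase moves the barrier, counted from the separated molecules, by 0.5 kcal/mol: the two values count as about the same.

On to free energy, harmonic modes to begin with. I write down a barrier of 24.3 kcal/mol at ωB97M-V/def2-TZVP//B3LYP-D3(BJ)/def2-SVP in the gas phase, in free energy (harmonic, 1 atm), above the separated molecules. Going from electronic energy to free energy (harmonic, 1 atm) at B3LYP-D3(BJ)/def2-SVP in the gas phase raises the barrier, counted from the separated molecules, by 12.9 kcal/mol.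

I switch the treatment of the low modes. Now I have a barrier of 25.6 kcal/mol at ωB97M-V/def2-TZVP//B3LYP-D3(BJ)/def2-SVP in the gas phase, in free energy (low modes after Grimme, 1 atm), above the separated molecules. Going from electronic energy to free energy (low modes after Grimme, 1 atm) at B3LYP-D3(BJ)/def2-SVP in the gas phase raises the barrier, counted from the separated molecules, by 14.2 kcal/mol.

The standard state is the next switch. Harmonic modes again, and the step has a barrier of 22.4 kcal/mol at ωB97M-V/def2-TZVP//B3LYP-D3(BJ)/def2-SVP in the gas phase, in free energy (harmonic, 1 M), above the separated molecules. Going from electronic energy to free energy (harmonic, 1 M) at B3LYP-D3(BJ)/def2-SVP in the gas phase raises the barrier, counted from the separated molecules, by 11.0 kcal/mol. I bring back the low modes after Grimme and note a barrier of 23.7 kcal/mol at ωB97M-V/def2-TZVP//B3LYP-D3(BJ)/def2-SVP in the gas phase, in free energy (low modes after Grimme, 1 M), above the separated molecules. Going from electronic energy to free energy (low modes after Grimme, 1 M) at B3LYP-D3(BJ)/def2-SVP in the gas phase raises the barrier, counted from the separated molecules, by 12.3 kcal/mol.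

I go back to electronic energy and keep the geometries. What do the other levels give? With the saddle point and the minima on both sides kept as optimised at B3LYP-D3(BJ)/def2-SVP, the barrier in electronic energy above the separated molecules in the gas phase comes to 6.2 kcal/mol at B3LYP-D3(BJ)/def2-SVP, 10.2 kcal/mol at M06-2X/6-31G(d), 11.5 kcal/mol at ωB97X-D/6-311+G(d,p) and 11.4 kcal/mol at ωB97M-V/def2-TZVP. I measure two of them against the level of the geometries. From B3LYP-D3(BJ)/def2-SVP to M06-2X/6-31G(d)//B3LYP-D3(BJ)/def2-SVP the barrier, counted from the separated molecules, rises by 4.0 kcal/mol; both barriers are in electronic energy in the gas phase. From B3LYP-D3(BJ)/def2-SVP to ωB97X-D/6-311+G(d,p)//B3LYP-D3(BJ)/def2-SVP the barrier, counted from the separated molecules, rises by 5.3 kcal/mol; both barriers are in electronic energy in the gas phase.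

Where does the step lead? The path ends with a reaction energy of -35.7 kcal/mol at B3LYP-D3(BJ)/def2-SVP in the gas phase, in electronic energy, between the minima at the two ends of the path. The path also shows a reaction energy of -45.7 kcal/mol at ωB97M-V/def2-TZVP//B3LYP-D3(BJ)/def2-SVP in the gas phase, in electronic energy, between the minima at the two ends of the path.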